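A: In `O=[c:1]1[o:2][n:9][c:4](-[c:6]2ccc(-c3ccccc3Cl)cc2)[o:7]1>>O=[C:1]=[O:2].Clc1ccccc1-c1cc[c:6]([N:9]=[C:4]=[O:7])cc1` the bonds to name are these: C6-N9 forms, while C6-C4, N9-O2 and C1-O7 break.

B: That is one bond made against three broken. What does the ring look like at the start?

A: The ring as drawn has five atoms: C1, O2, N9, C4 and O7. C1 is a carbonyl carbon with an exocyclic oxygen, and it is bonded to both ring oxygens, O2 and O7. O2 is bonded to N9, and N9 is joined to C4 by the ring's double bond. C4 closes the ring through O7 and carries the aryl group through C6.

B: And the aryl group?

A: It is a benzene ring attached at C6, with a second ring in the para position, and that second ring bears chlorine ortho to the link between them. C6 is the one labelled atom of the biaryl part.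

B: Where does C6 end up?

A: On N9. C6-C4 breaks and C6-N9 forms, so the aryl group changes its partner from carbon to nitrogen. That gives `[O:7]=[C:4]=[N:9][c:6]1ccc(-c2ccccc2Cl)cc1`, where N9 carries the aryl group and C4 stands between N9 and O7.

B: And the rest of the ring?

A: N9-O2 breaks and C1-O7 breaks, and that cuts out C1 with two oxygens, O2 and the exocyclic one. They leave as carbon dioxide, `O=C=O`.

B: What happens at the oxygens that stay bonded?

A: C4-O7 rises to a double bond, and O2-C1 rises to a double bond.

B: Does any atom carry a formal charge on either side?

A: None does. The ring is neutral, and so are both products.

B: All of this belongs to one step, then. How high is the pass?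

A: No structure was relaxed in a solvent: each number there rests on single points at the gas-phase geometries and is set against the gas phase; energies are electronic, at B3LYP-D3(BJ)/def2-SVP, the barrier counted from the minimum at the reactant end of the path; 0.5 kcal/mol or less counts as about the same. For this saddle point the calculation finds a barrier of 42.2 kcal/mol in the gas phase.

B: The conductor-like model lowers the barrier by 0.9 kcal/mol in acetonitrile and lowers it by 0.5 kcal/mol in toluene: the second counts as about the same as in the gas phase.

A: SMD lowers the barrier by 1.1 kcal/mol in acetonitrile and lowers it by 0.5 kcal/mol in toluene: the second counts as about the same as in the gas phase.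

B: For each solvent the two continuum models, the conductor-like one and SMD, give barriers within 0.5 kcal/mol of each other.

A: Charges are IAO charges. The labelled atoms as drawn are C1, O2, N9, C4 and O7 of the ring and C6 of the aryl group; at them C6-N9 forms, C6-C4, N9-O2 and C1-O7 break, and C4-O7 and O2-C1 each rise to a double bond. The labelled atoms bear 0.35 e more charge, whatever its sign, at the transition state than at the reactant end of the path. Take 100 steps computed alike whose labelled atoms bear over 0.10 e more charge, signs aside, at the transition state: acetonitrile in the conductor-like model lowers the barrier in 62 of them, leaves it about the same in 21 and raises it in 17; this step is among the 62 with the lower barrier; in SMD acetonitrile lowers this step's barrier.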